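The starting triene `[CH2:1]=[CH:3]/[CH:9]=[C:6](\[CH:7]=[CH2:5])C1OCCO1` can be read directly from its drawing. C6 is the branching carbon: it bears the dioxolane ring, a five-membered acetal, and it is bonded to C7 on one side and to C9 on the other. C7 leads out to the methylene end C5, and C9 leads through C3 to the other methylene end C1. Neither terminal carbon carries anything but hydrogen. In the product `[CH:3]1=[CH:9][C:6](C2OCCO2)=[CH:7][CH2:5][CH2:1]1` the chain has become a six-membered ring. The bond C1-C5 forms. C3-C9 and C6-C7 each rises to a double bond, whereas C1-C3, C9-C6 and C7-C5 each drops to a single bond. With labels the step is `C1COC(/[C:6](=[CH:9]/[CH:3]=[CH2:1])[CH:7]=[CH2:5])O1>>C1COC([C:6]2=[CH:7][CH2:5][CH2:1][CH:3]=[CH:9]2)O1`.

From the structures alone, the forecaster reasoned that six electrons move around a cycle and that bond formation and the shifts of the double bonds should therefore proceed as one event through one saddle point. The forecaster judged the acetal group to be saturated and outside the conjugated chain, so it expected no electronic help from it. The barrier was expected to be intermediate for a neutral process of this kind, since the cyclic electron count should ease the cost while a new bond would still have to form across a long gap and three double bonds would have to shift. The forecaster pictured a saddle point with the new bond still long but the alternation of the chain already evened out, and it concluded that its position should be in the middle of the change.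

Two conventions are needed for what follows: energies are given in electronic energy at B3LYP-D3(BJ)/def2-SVP in the gas phase, unless something else is named, and a barrier is counted from the minimum at the reactant end of the path, and by bond order is meant the Wiberg bond order in the IAO basis, by charge the IAO charge.

The quantity to watch along the path is the separation of the two methylene ends. Close to the reactant end, at 3% of the stretch of the path in which the bonds change the electronic energy at B3LYP-D3(BJ)/def2-SVP in the gas phase is 7.2 kcal/mol above the minimum at the reactant end of the path, with C1-C5 at 2.82 Å (bond order 0.06). The next matter is the position of the top of the profile, and here the transition state lies at 50% of the stretch of the path in which the bonds change. Regarding that location, the blind forecast that the transition state would be central holds: judged by how far the bond changes have come, the transition state is central. The climb to it comes out in the calculation as a barrier in electronic energy above the minimum at the reactant end of the path at B3LYP-D3(BJ)/def2-SVP in the gas phase that comes to 19.5 kcal/mol. A single-point evaluation on the same geometries yields a barrier in electronic energy above the minimum at the reactant end of the path at ωB97M-V/def2-TZVP//B3LYP-D3(BJ)/def2-SVP in the gas phase that comes to 23.9 kcal/mol. On the height, the blind forecast of 30.0 kcal/mol for the barrier in electronic energy above the minimum at the reactant end of the path at B3LYP-D3(BJ)/def2-SVP in the gas phase came out 10.5 kcal/mol too high.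

Beyond the saddle point the same pair of carbons remains the thing to look at: at 74% of the stretch of the path in which the bonds change the electronic energy at B3LYP-D3(BJ)/def2-SVP in the gas phase is 10.0 kcal/mol above the minimum at the reactant end of the path, with C1-C5 at 1.98 Å (bond order 0.79). What remains is the course of the six bond changes across the whole stretch. The blind forecast that the path would run in one stage holds: along the path the bonds change in one stage.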